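A: In `FC(F)(F)/[C:5]([CH:7]=[CH2:8])=[CH:3]\CCC/[CH:6]=[CH:1]/F>>FC(F)(F)[C:5]1=[CH:7][CH2:8][C@H:1](F)[C@H:6]2CCC[C@H:3]12`, fluorine sits on C1 and the trifluoromethyl group sits on C5. C5 stands next to C3, and it also carries the arm that ends at C8, a bare methylene end. Three methylene groups tie C3 to C6, and each of those two atoms bears one hydrogen.

B: Which bonds must change?

A: Two bonds form, C8-C1 and C3-C6. C5-C3, C8-C7 and C1-C6 each drop to a single bond, and C7-C5 rises to a double bond. The drawn product has a six-membered ring fused to a five-membered ring.

A: The step drawn here, read from left to right, is an intramolecular Diels-Alder reaction.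

B: Where does the geometry come from?

A: The saddle point and the minima on both sides were optimised at B3LYP-D3(BJ)/def2-SVP, and every other level is a single point on those structures. At the saddle point the ring fusion is trans.

B: Then two things are open. How high is this barrier, and how far does the number differ from level to level?

A: Throughout, the setting, unless another is named: electronic energy, B3LYP-D3(BJ)/def2-SVP, the gas phase, with a barrier measured from the reactant at its lowest located minimum. Let us take the shifts first, one level at a time.

B: Start with the same basis set: what does B3LYP/def2-SVP do?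

A: Going from B3LYP-D3(BJ)/def2-SVP to B3LYP/def2-SVP//B3LYP-D3(BJ)/def2-SVP, in electronic energy in the gas phase, raises the barrier, counted from the reactant at its lowest located minimum, by 3.8 kcal/mol.

B: And if the basis set changes, with B3LYP-D3(BJ)/def2-TZVP?

A: For that step, going from B3LYP-D3(BJ)/def2-SVP to B3LYP-D3(BJ)/def2-TZVP//B3LYP-D3(BJ)/def2-SVP, in electronic energy in the gas phase, raises the barrier, counted from the reactant at its lowest located minimum, by 1.1 kcal/mol.

B: Now the other functional, with PBE0-D3(BJ)/def2-SVP and then PBE0-D3(BJ)/def2-TZVP. What happens there?

A: Taking the first of the two, going from B3LYP-D3(BJ)/def2-SVP to PBE0-D3(BJ)/def2-SVP//B3LYP-D3(BJ)/def2-SVP, in electronic energy in the gas phase, lowers the barrier, counted from the reactant at its lowest located minimum, by 2.6 kcal/mol. Taking the second, going from B3LYP-D3(BJ)/def2-SVP to PBE0-D3(BJ)/def2-TZVP//B3LYP-D3(BJ)/def2-SVP, in electronic energy in the gas phase, lowers the barrier, counted from the reactant at its lowest located minimum, by 2.3 kcal/mol.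

B: And the barriers themselves, in that same order?

A: One set of structures, the saddle point and the minima on both sides as optimised at B3LYP-D3(BJ)/def2-SVP, gives a barrier in electronic energy above the reactant at its lowest located minimum in the gas phase of 21.6 kcal/mol at B3LYP-D3(BJ)/def2-SVP, 25.4 kcal/mol at B3LYP/def2-SVP, 22.7 kcal/mol at B3LYP-D3(BJ)/def2-TZVP, 19.0 kcal/mol at PBE0-D3(BJ)/def2-SVP and 19.3 kcal/mol at PBE0-D3(BJ)/def2-TZVP.

B: What about the reaction energies on those structures, from the reactant to the fused product?

A: The calculation gives a reaction energy of -40.3 kcal/mol at B3LYP-D3(BJ)/def2-SVP in the gas phase, in electronic energy, between the reactant and the product, each at its lowest located minimum. Next comes a reaction energy of -38.4 kcal/mol at B3LYP/def2-SVP//B3LYP-D3(BJ)/def2-SVP in the gas phase, in electronic energy, between the reactant and the product, each at its lowest located minimum. Then there is a reaction energy of -36.2 kcal/mol at B3LYP-D3(BJ)/def2-TZVP//B3LYP-D3(BJ)/def2-SVP in the gas phase, in electronic energy, between the reactant and the product, each at its lowest located minimum. With the other functional, the step has a reaction energy of -50.8 kcal/mol at PBE0-D3(BJ)/def2-SVP//B3LYP-D3(BJ)/def2-SVP in the gas phase, in electronic energy, between the reactant and the product, each at its lowest located minimum. Finally, there is a reaction energy of -47.9 kcal/mol at PBE0-D3(BJ)/def2-TZVP//B3LYP-D3(BJ)/def2-SVP in the gas phase, in electronic energy, between the reactant and the product, each at its lowest located minimum.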